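`CC/[C:1](=[N:6]\C)[C:9](C)=[N+:3]=[N-:5]>>CC[c:1]1[n:6](C)[n:5][n:3][c:9]1C`

`COC(OC)/[C:1](=[N:6]\C)[C:9](C)=[N+:3]=[N-:5]>>COC(OC)[c:1]1[n:6](C)[n:5][n:3][c:9]1C`

Each of the two reactions drawn here, read from left to right, is a ring closure of an alpha-diazoimine to a 1,2,3-triazole.

The ethyl member and the dimethoxymethyl member share the same reacting skeleton. An open chain runs from the imine nitrogen N6, which carries a methyl group, through the imine carbon C1 to C9, which carries a second methyl group and the diazo unit. In that unit N3 is bound to C9, and N5 stands at the end of the chain. Each starting molecule is neutral overall, with a formal plus charge on N3 and a formal minus charge on N5. The one new bond in the drawing is N6-N5, which joins the imine nitrogen to the end nitrogen of the diazo unit and closes the ring. No bond is drawn as breaking. In the same step N6-C1 drops to a single bond, C1-C9 gains double-bond character and C9-N3 drops to a single bond. The one group that is changed stands directly on C1, an atom of the first two of those bonds and the neighbour of N6: an ethyl group in the ethyl member, and in the dimethoxymethyl member a carbon bearing two methoxy groups. Each product is a neutral five-membered ring of two carbons and three nitrogens, with the changed group still on C1 and the methyl groups still on N6 and C9.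

At 1.0 kcal/mol or less a gap counts as too close to call; each structure is the one optimised in the gas phase, and the solvent model is laid on it by a single point; a barrier means, for both members, the height above the reactant at its lowest located minimum; the numbers compared are electronic energies at B3LYP-D3(BJ)/def2-SVP. In the gas phase one finds a barrier of 7.7 kcal/mol for the ethyl member and of 6.5 kcal/mol for the dimethoxymethyl member, a gap of 1.2 kcal/mol with the dimethoxymethyl member as the lower. The ethyl member comes to a barrier of 7.3 kcal/mol in a conductor-like polarizable continuum model of acetonitrile, the dimethoxymethyl member to one of 7.6 kcal/mol, a gap of 0.3 kcal/mol: too close to call. The barriers move by -0.4 kcal/mol for the ethyl member and by +1.1 kcal/mol for the dimethoxymethyl member between the gas phase and the conductor-like model of acetonitrile; with its sign, as the dimethoxymethyl member's barrier less the ethyl member's, the gap reads -1.2 kcal/mol and then +0.3 kcal/mol: a move of 1.5 kcal/mol. Taking the counted pairs of the class together, 31 pairs of 31 reactions, the median size of a barrier's move is 0.4 kcal/mol, that of a gap's move 0.6 kcal/mol; 0.9 kcal/mol or less holds for eight of ten gaps; among the 18 pairs with a called gap in the gas phase the order is the same in the conductor-like model of acetonitrile for 14, the other way round for none and too close to call for 4; this pair is one of those counted. Where a further pair of the class comes in, the gap in the gas phase stands for the gap in the conductor-like model of acetonitrile, give or take 0.9 kcal/mol in eight cases of ten; a barrier by itself moves by 0.4 kcal/mol in the median, no further than a gap (0.6 kcal/mol); these numbers are on the change of medium alone, not on how true the continuum model is. The gap of this pair moves by 1.5 kcal/mol, which lies beyond the 0.9 kcal/mol of eight in ten; the pair's order, called in the gas phase, comes too close to call in the conductor-like model of acetonitrile.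

How often such an estimate holds was counted on some computed cases of the class; for further cases it may hold less often.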